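The question is how high the barrier of this step stands at each level of theory, and how far each level differs from the level of the geometry.

In `[CH:9]#[N+:4][S-:6]` the carbon C9 carries one hydrogen and a triple bond to N4, which holds the formal positive charge; S6, bonded to N4, holds the formal negative charge. In `Cc1ccc(C[C:3]#[CH:8])cc1` the triple bond joins C3 and C8. C8 is the terminal carbon and carries one hydrogen. C3 carries a methylene group, which leads to a benzene ring with a methyl group at the para position. The product as drawn is `Cc1ccc(C[c:3]2[s:6][n:4][cH:9][cH:8]2)cc1`, a five-membered ring of S6, N4, C9, C8 and C3, and the methylene group stays on C3. Two new bonds form, C9-C8 and S6-C3.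

As drawn, from left to right, this step is a 1,3-dipolar cycloaddition of a nitrile sulfide to an alkyne.

The saddle point and the minima on both sides were optimised at B3LYP-D3(BJ)/def2-SVP, and every other level here is a single point on those geometries. How high is the barrier at the geometry's own level? What do the five single points give on the same structures? How far does each stand from the geometry's own level?

Unless something else is named, barriers are counted from the complex of the two partners and given in electronic energy, in the gas phase, at B3LYP-D3(BJ)/def2-SVP. For the geometry's own level, the calculation finds a barrier that comes to 11.9 kcal/mol in electronic energy above the complex of the two partners at B3LYP-D3(BJ)/def2-SVP in the gas phase. The first single point brings a barrier that comes to 13.3 kcal/mol in electronic energy above the complex of the two partners at B3LYP/def2-SVP//B3LYP-D3(BJ)/def2-SVP in the gas phase. The second brings a barrier that comes to 11.2 kcal/mol in electronic energy above the complex of the two partners at PBE0-D3(BJ)/def2-SVP//B3LYP-D3(BJ)/def2-SVP in the gas phase. The third, with another basis set, brings a barrier that comes to 15.0 kcal/mol in electronic energy above the complex of the two partners at M06-2X/6-31G(d)//B3LYP-D3(BJ)/def2-SVP in the gas phase. The fourth brings a barrier that comes to 15.1 kcal/mol in electronic energy above the complex of the two partners at ωB97X-D/def2-SVP//B3LYP-D3(BJ)/def2-SVP in the gas phase. The fifth, one basis set further on, brings a barrier that comes to 15.6 kcal/mol in electronic energy above the complex of the two partners at ωB97X-D/6-311+G(d,p)//B3LYP-D3(BJ)/def2-SVP in the gas phase.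

Now the reaction energies, in the same order. The step comes with a -79.8 kcal/mol reaction energy in electronic energy between the minima at the two ends of the path at B3LYP-D3(BJ)/def2-SVP in the gas phase. The first single point brings a -76.8 kcal/mol reaction energy in electronic energy between the minima at the two ends of the path at B3LYP/def2-SVP//B3LYP-D3(BJ)/def2-SVP in the gas phase, and the second a -90.7 kcal/mol reaction energy in electronic energy between the minima at the two ends of the path at PBE0-D3(BJ)/def2-SVP//B3LYP-D3(BJ)/def2-SVP in the gas phase. The third brings a -82.7 kcal/mol reaction energy in electronic energy between the minima at the two ends of the path at M06-2X/6-31G(d)//B3LYP-D3(BJ)/def2-SVP in the gas phase. The fourth and fifth bring a -86.0 kcal/mol reaction energy in electronic energy between the minima at the two ends of the path at ωB97X-D/def2-SVP//B3LYP-D3(BJ)/def2-SVP in the gas phase and a -83.0 kcal/mol reaction energy in electronic energy between the minima at the two ends of the path at ωB97X-D/6-311+G(d,p)//B3LYP-D3(BJ)/def2-SVP in the gas phase.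

What remains is the distance of each barrier from the geometry's own level. The first single point differs from that level by the dispersion term alone, and at B3LYP-D3(BJ)/def2-SVP, in electronic energy, the D3(BJ) dispersion term lowers the barrier, counted from the complex of the two partners, by 1.4 kcal/mol. As for the second single point, going from B3LYP-D3(BJ)/def2-SVP to PBE0-D3(BJ)/def2-SVP//B3LYP-D3(BJ)/def2-SVP, in electronic energy in the gas phase, moves the barrier, counted from the complex of the two partners, by 0.7 kcal/mol: the two values count as about the same. With the third, going from B3LYP-D3(BJ)/def2-SVP to M06-2X/6-31G(d)//B3LYP-D3(BJ)/def2-SVP, in electronic energy in the gas phase, raises the barrier, counted from the complex of the two partners, by 3.1 kcal/mol. With the fourth, going from B3LYP-D3(BJ)/def2-SVP to ωB97X-D/def2-SVP//B3LYP-D3(BJ)/def2-SVP, in electronic energy in the gas phase, raises the barrier, counted from the complex of the two partners, by 3.2 kcal/mol. And with the fifth, going from B3LYP-D3(BJ)/def2-SVP to ωB97X-D/6-311+G(d,p)//B3LYP-D3(BJ)/def2-SVP, in electronic energy in the gas phase, raises the barrier, counted from the complex of the two partners, by 3.7 kcal/mol.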